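Two bonds form in `CC[N+:4](=[CH2:3])[O-:7].C[C:8]([N+](=O)[O-])=[CH2:1]>>CC[N:4]1[CH2:3][CH2:1][C@:8](C)([N+](=O)[O-])[O:7]1`: C3-C1 forms and O7-C8 forms, and a five-membered ring of one nitrogen, one oxygen and three carbons results. One molecule as drawn has a methylene carbon doubly bonded to a cationic nitrogen that bears an ethyl group and an anionic oxygen; the other is an alkene with a methyl and a nitro group on one carbon. Partner A is `[CH2:3]=[N+:4]([O-:7])CC`, which bears C3, N4 and O7, and partner B is `[CH2:1]=[C:8](C)[N+](=O)[O-]`, which bears C1 and C8. Where the path begins, the two partners lie side by side in one complex.

In e, and in the order reactant end of the path, transition state, product end, the labelled atoms bear these IAO charges, at B3LYP-D3(BJ)/def2-SVP: C3 -0.26, -0.19, -0.14; N4 0.29, 0.22, -0.08; O7 -0.52, -0.40, -0.31; C1 -0.28, -0.28, -0.28; C8 0.09, 0.08, 0.27. O7 is the oxygen drawn with the formal negative charge, bonded only to N4 in partner A, and among the labelled atoms O7 has become more positive by 0.12 e on the way to the transition state, more than any other. The larger part of the shift in charge on the labelled atoms takes place after the transition state.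

Again reactant end, transition state, product end of the path: the Wiberg orders (IAO basis, at B3LYP-D3(BJ)/def2-SVP) of the bonds that change: C3-C1 0.02, 0.47, 0.99; O7-C8 0.02, 0.23, 0.98; C3-N4 1.59, 1.33, 1.01; C1-C8 1.86, 1.44, 0.98; N4-O7 1.30, 1.31, 0.93. C3-C1 joins the two methylene carbons, while O7-C8 joins the oxygen to the alkene carbon that bears the methyl and nitro groups; among the bonds that form or break the one furthest along at the transition state is C3-C1, which forms, at 46% of its change in bond order; the one least far along is O7-C8, which forms, at 22%. The three-atom unit C3, N4, O7 and the alkene unit C1, C8 both change shape on the way to the five-membered endo ring of reacting atoms, and to reach its shape at the transition state partner A needs 13.3 kcal/mol of electronic energy and partner B 9.0 kcal/mol at B3LYP-D3(BJ)/def2-SVP in the gas phase: the larger part of the distortion is partner A's. Against this cost the calculation sets an electronic interaction energy of -24.1 kcal/mol between the two distorted partners at the transition state at B3LYP-D3(BJ)/def2-SVP in the gas phase. The Wiberg orders of an atom's own changing bonds, summed at the reactant end of the path, then at the transition state, then at the product end: O7 (O7-C8 and N4-O7): 1.32, 1.54, 1.91, with a value at the transition state that is neither its lowest nor its highest by as much as 0.10. For the closure of the ring through C3-C1 and O7-C8 the computed result is a barrier in electronic energy above the separated molecules at ωB97M-V/def2-TZVP//B3LYP-D3(BJ)/def2-SVP in the gas phase that comes to 5.9 kcal/mol.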